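Which bonds have to be made and broken in this step? You read them from the reaction: `CC(C)O[C:2]1=[C:4](Cl)[C:7](=[O:10])[C:5](=[O:6])[O:3]1>>CC(C)O[C:2]([C:4](Cl)=[C:7]=[O:10])=[O:3].[C-:5]#[O+:6]`. Two bonds break, O3-C5 and C5-C7, and no two atoms that stand apart in the reactant become bonded. So every other change is a change of order between atoms that stay bonded.

Now look at the reactant, `CC(C)O[C:2]1=[C:4](Cl)[C:7](=[O:10])[C:5](=[O:6])[O:3]1`. Its ring has five atoms: O3, C2, C4, C7 and C5. C2 bears the isopropoxy group, C4 bears the chlorine, and C7 and C5 are both carbonyl carbons, with O10 on C7 and O6 on C5.

What is C5 bonded to? To O3, to C7 and to O6. Break O3-C5 and C5-C7, and O6 is the one partner C5 has left: the ring opens, and C5 leaves with O6 as carbon monoxide, `[C-:5]#[O+:6]`. C5-O6 rises to a triple bond.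

And what stays? O3 now has C2 as its one neighbour, and O3-C2 rises to a double bond, which gives the carbonyl of an ester group. C2 now holds the isopropoxy oxygen, O3 and C4, and C4-C2 drops to a single bond. C7-C4 rises to a double bond. C7 now carries two double bonds, to C4 and to O10, and that makes a ketene, `CC(C)O[C:2](=[O:3])[C:4](Cl)=[C:7]=[O:10]`, with the chlorine and the ester group both on C4.

Count the pi bonds as drawn: three in the reactant, five in the two products. Two ring bonds are gone, and two pi bonds stand in their place. How high is the saddle point of this step?

Each number in a solvent rests on single points at the gas-phase geometries, in electronic energy at B3LYP-D3(BJ)/def2-SVP, and is set against the gas phase; the barrier is counted from the minimum at the reactant end of the path; up to 0.5 kcal/mol counts as about the same. For this step the calculation finds a barrier of 21.1 kcal/mol in the gas phase. For acetonitrile, the conductor-like model raises the barrier by 4.2 kcal/mol; SMD raises it by 5.4 kcal/mol. For toluene, the conductor-like model raises the barrier by 2.2 kcal/mol; SMD raises it by 3.2 kcal/mol. Acetonitrile leaves the barrier 2.0 kcal/mol above where toluene leaves it, both in the conductor-like model. The charges are IAO charges. The labelled atoms are the ring atoms O3, C2, C4, C7 and C5 of the reactant as drawn and the carbonyl oxygens O6 and O10: O3-C5 and C5-C7 break, O3-C2 and C7-C4 rise to double bonds, C5-O6 rises to a triple bond, and C4-C2 drops to a single bond. Signs aside, the labelled atoms bear about as much charge at the transition state as at the reactant end of the path. Of every 100 steps computed alike whose labelled atoms bear about as much charge, signs aside, at the transition state, acetonitrile in the conductor-like model lowers the barrier in 51, leaves it about the same in 33 and raises it in 16: this step is one of the 16 with the higher barrier; in SMD acetonitrile raises this step's barrier.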